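The question: which bonds change in the step `CC(C#N)([CH3:1])[CH2:2][OH:4]>>CC1(C#N)[CH2:1][CH2:2]1.[OH2:4]`, how far is its barrier corrected, and what margin does a further step of its class need? As drawn, C1 and C2 both sit on one unlabelled quaternary carbon, which also bears a methyl group and the cyano group; C1 is a methyl carbon with three hydrogens, H1 among them, and C2 is a methylene carbon bearing the hydroxyl oxygen O4. In this step, as in every member of its class, a carbon-carbon bond forms, a hydrogen-oxygen bond forms, a carbon-hydrogen bond breaks and a carbon-oxygen bond breaks; the members are steps that start from one molecule, all from two public data sets and recomputed here. The class takes in which changing bonds share an atom and leaves out all else in a structure; in size the members go up to 10 non-hydrogen atoms. The reactant `CC([CH3:1])(C#N)[CH2:2][OH:4]` is a single molecule that holds a primary alcohol and a nitrile. At the methyl end, C1-H1 breaks; at the methylene end, C2-O4 breaks. O4-H1 forms, and O4 now bears two hydrogens in the water molecule `[OH2:4]`. The new bond C1-C2 closes a three-membered ring through the quaternary carbon, giving the cyclopropane `CC1(C#N)[CH2:1][CH2:2]1`, in which C1 and C2 are both methylene carbons and the third ring carbon bears the methyl and cyano groups. At the saddle point, C1, C2, O4 and H1 form a ring of four atoms. Measured from the minimum at the reactant end of the path, the two barriers share one level, B3LYP-D3(BJ)/def2-SVP in the gas phase, which also gave geometries and harmonic frequencies; in this class one molecule passes through the saddle point. The zero-point energy is the vibrational energy left at absolute zero; the saddle point's share less the starting point's is added to the electronic barrier. This step's barrier goes from 99.8 kcal/mol in electronic energy to 93.9 kcal/mol with zero-point energy: by -5.9 kcal/mol. Counted over 34 of the class's steps, the correction has a median of -5.5 kcal/mol; the middle four fifths reach from -6.7 kcal/mol to -3.9 kcal/mol; the step told here lies inside that range. With only the electronic barrier of a further step in hand: take off 5.5 kcal/mol, keep 1.6 kcal/mol as margin; at least four of five counted steps lay inside. On this step the rule predicts 94.3 kcal/mol, the calculation finds 93.9 kcal/mol, 0.4 kcal/mol away, inside the margin.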